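Two groups stand at the ends of the reacting chain in `CCOC(=O)/[CH:5]=[CH:2]/[CH:6]=[CH:1]\[CH:3]=[C:4]=O>>CCOC(=O)[C@@H:5]1[CH:2]=[CH:6][CH:1]=[CH:3][C:4]1=O`: the ethyl ester group on C5 and the ketene oxygen on C4. The step drawn here, read from left to right, is a six-electron ring closure of a dienylketene to a cyclohexa-2,4-dienone.

What does the reactant hold between those ends? It holds an unbranched chain of six carbons, in the order C5, C2, C6, C1, C3, C4. C5 and C2 share a double bond, drawn trans, with the ester carbon and C6 on opposite sides of it. A single bond joins C2 to C6. C6 and C1 share another double bond, drawn cis, with C2 and C3 on the same side of it. A single bond joins C1 to C3. C3 and C4 share the carbon-carbon double bond of the ketene, and C4 also carries a double bond to oxygen. C5, C2, C6, C1 and C3 each bear one hydrogen; C4 bears none.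

Which bonds change? C4-C5 is the one new bond, and it joins the two ends of the chain. No bond breaks. C2-C5 drops to a single bond, C1-C6 drops to a single bond and C4-C3 drops to a single bond. C3-C1 rises to a double bond and C6-C2 rises to a double bond.

And the ester group? Its bonds are drawn alike on both sides, and it remains on C5.

What is new in `CCOC(=O)[C@@H:5]1[CH:2]=[CH:6][CH:1]=[CH:3][C:4]1=O`? It has a six-membered carbon ring. C4 is now a ring ketone carbon, and C5 is now a saturated ring carbon and a stereocentre, bearing the ester group and one hydrogen.

Barriers from the reactant at its lowest located minimum, in electronic energy, in the gas phase, on geometries optimised at B3LYP-D3(BJ)/def2-SVP.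

This step's barrier reads 14.5 kcal/mol at B3LYP/def2-SVP and 11.1 kcal/mol at B3LYP-D3(BJ)/def2-SVP, a move by -3.4 kcal/mol.

That move has a median of -1.8 kcal/mol in its class (63 steps computed alike) and runs from -3.5 kcal/mol to -1.3 kcal/mol in eight of ten: this step lies inside that span.

What to allow for on a next step of this class computed alike: 1.7 kcal/mol around the barrier at B3LYP/def2-SVP with the class's median added, as in eight of ten or more of these steps.

This step's own sum, 12.7 kcal/mol, misses its barrier at B3LYP-D3(BJ)/def2-SVP by 1.6 kcal/mol: within the allowance.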